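`c1ccc(O[c:4]2[n:11][n:2][cH:6][n:7][n:1]2)cc1.[CH:5]#[CH:3]`

Study notes, for later. Look at the reacting atoms as drawn. C4 carries the phenoxy group through its oxygen and has N1 and N11 as ring neighbours. C6 carries a hydrogen and has N2 and N7 as ring neighbours. The nitrogen ring has six atoms, four of them nitrogen and two carbon. C5 and C3 are the two ends of the alkyne, and each bears one hydrogen.

The step as drawn: `c1ccc(O[c:4]2[n:11][n:2][cH:6][n:7][n:1]2)cc1.[CH:5]#[CH:3]>>c1ccc(O[C@:4]23[N:11]=[N:2][C@H:6]([N:7]=[N:1]2)[CH:3]=[CH:5]3)cc1`

The step drawn here, read from left to right, is a Diels-Alder reaction of an azine with an alkyne.

Two bonds form, C4-C5 and C6-C3. C5 and C3 bridge C4 and C6, so the ring becomes bicyclic. In the drawn adduct N1-N7 and N11-N2 are double bonds, C4-N1, C4-N11, N7-C6 and N2-C6 are single bonds, and C5-C3 is a double bond.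

From the structures alone, the forecaster reasoned that an alkyne with no donor on it would be only a moderate partner for the ring. It reasoned that the phenoxy group would make the ring a weaker acceptor. Both points should nudge the barrier up. The forecaster reasoned, mistakenly, that C6 would be the more electrophilic terminus because only a hydrogen stood on it; in fact the phenoxy group, a π donor, makes the far carbon, C6, the more electron-rich terminus. It also thought that the phenoxy group would donate into C4. It concluded that C6-C3 would run ahead of C4-C5. Both bonds should still form in a single passage with no intermediate. The forecaster judged that an exothermic step with forming bonds still long at the saddle would have a central transition state.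

Conventions for everything computed below. The level is B3LYP-D3(BJ)/def2-SVP in the gas phase, the energies are given in electronic energy and a barrier is counted from the complex of the two partners, unless something else is named. The bond orders are of Wiberg's kind, in the IAO basis and the charges are IAO charges.

Take C4-C5 and C6-C3 on the computed path. 24% of the way along the stretch of the path in which the bonds change, the electronic energy at B3LYP-D3(BJ)/def2-SVP in the gas phase lies 16.3 kcal/mol above the complex of the two partners; C4-C5 measures 2.37 Å (bond order 0.13), C6-C3 measures 2.33 Å (0.15).

Where does the transition state lie? The transition state lies at 43% of the stretch of the path in which the bonds change. On the position of the saddle, the blind forecast that the transition state would be central does not hold: early or late is judged here by the bond orders: on average the two forming bonds have come 31% of their way at the transition state (early under 40%, late over 60%), which makes it early; the place on the way, in per cent of the stretch, is a second measure.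

How high is the saddle? The calculation has a barrier of 23.6 kcal/mol in electronic energy above the complex of the two partners at ωB97M-V/def2-TZVP//B3LYP-D3(BJ)/def2-SVP in the gas phase. Beside it stands a barrier of 20.3 kcal/mol in electronic energy above the complex of the two partners at B3LYP-D3(BJ)/def2-SVP in the gas phase. The blind forecast of 20.0 kcal/mol for the barrier in electronic energy above the complex of the two partners at B3LYP-D3(BJ)/def2-SVP in the gas phase came out 0.3 kcal/mol too low, which counts as a hit. The blind forecast that the path would run in one stage holds: the path runs in one stage.

Do the two forming bonds change together or one after the other? At the transition state, C6-C3 and C4-C5 are about equally far along. C6-C3 reaches half of its change at 54% of the stretch of the path in which the bonds change. C4-C5 reaches half of its change at 58% of that stretch. The sequence: the blind forecast that C6-C3 would change before C4-C5 along the path stays open: the calculation does not settle it.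

Then C4-C5 and C6-C3 once more. 99% of the way along the stretch of the path in which the bonds change, the electronic energy at B3LYP-D3(BJ)/def2-SVP in the gas phase lies 28.8 kcal/mol below the complex of the two partners; C4-C5 measures 1.58 Å (bond order 0.96), C6-C3 measures 1.54 Å (0.99).

The path goes on beyond the point at 99% of that stretch: the energy there is still 3.7 kcal/mol above the minimum at the product end of the path. The calculation finds a -32.5 kcal/mol reaction energy in electronic energy between the minima at the two ends of the path at B3LYP-D3(BJ)/def2-SVP in the gas phase.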